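To the forecaster the first thought was that this would be a hydrogen hopping from one ring carbon to its neighbour with no outside help. The starting ring is `O=c1nc[nH:3][cH:2][cH:8]1`, and what it has to become is `O=C1N=C[NH+:3]=[C-:2][CH2:8]1`. Read off the drawings, the job is plain. C2 carries H2 and is bonded on one side to N3, which bears its own hydrogen, and on the other side to C8. C8 in turn stands next to the carbonyl carbon. The C2-H2 bond breaks. The C8-H2 bond forms. In the product C8 carries two hydrogens, C2 is drawn with a formal negative charge and no hydrogen, and N3 is drawn with a formal positive charge. The three reacting atoms, C2, H2 and C8, make up a three-membered ring at the saddle point.

The forecaster reasoned that two things should decide the barrier. It expected a shift of this kind to be costly in itself, since the hydrogen would have to swing sideways across a short carbon-carbon distance. It also expected the product to lie high above the reactant, because the ring would give up its stabilisation and C2 would be left as a charged carbon. The forecaster argued that such a climb should push the saddle point toward the product side. It therefore guessed a late transition state, and it expected the old bond to hydrogen to be stretched more than the new one. The forecaster thought that N3 could steady the charge growing on C2, and it thought that the carbonyl group would help little.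

Now to what the calculation gives, starting with geometry. H2 starts with C2-H2 at 1.09 Å at the reactant end of the path and finishes with C8-H2 at 1.11 Å at the product end of the path. At the saddle point the calculation gives lengths of 1.31 Å for C8-H2 and 1.33 Å for C2-H2 at the transition state. On how these two distances stand to each other, C8-H2 at the transition state, 1.31 Å, and C2-H2, 1.33 Å, are about the same.

Distances are one view of the hydrogen in flight, and the electron count in each bond is another. A word on terms: the charges are IAO charges and the bond orders are of Wiberg's kind, in the IAO basis, at B3LYP-D3(BJ)/def2-SVP. The calculation gives a bond order of 0.46 for C8-H2 at the transition state and a bond order of 0.43 for C2-H2. Put as progress, the two forming and breaking bonds have made 54% of their change in bond order on average. The calculation also gives a synchronicity of 0.97 at the transition state, and the path runs in one stage.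

The forecaster's picture had charge building on C2, and the charges speak to that point. For the carbon that gives up the hydrogen the calculation gives a charge of -0.03 e on C2 at the reactant end of the path and then a charge of -0.20 e on C2 at the transition state. The travelling hydrogen itself shows a charge of 0.16 e on H2 at the reactant end of the path and a charge of 0.25 e on H2 at the transition state.

That leaves the energies, and the convention comes with them: unless something else is named, an energy here is an electronic energy at ωB97M-V/def2-TZVP on geometries from B3LYP-D3(BJ)/def2-SVP in the gas phase, and a barrier is counted from the minimum at the reactant end of the path. For the whole step the calculation gives a reaction energy of 49.4 kcal/mol in electronic energy between the minima at the two ends of the path at ωB97M-V/def2-TZVP//B3LYP-D3(BJ)/def2-SVP in the gas phase. As for the height of the saddle point, on this one geometry the barrier in electronic energy above the minimum at the reactant end of the path in the gas phase comes to 71.6 kcal/mol at B3LYP-D3(BJ)/def2-SVP, 70.5 kcal/mol at M06-2X/def2-TZVP and 68.7 kcal/mol at ωB97M-V/def2-TZVP.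

The guesses can now be taken one by one. On the energy, the blind forecast of 68.0 kcal/mol for the barrier in electronic energy above the minimum at the reactant end of the path at ωB97M-V/def2-TZVP//B3LYP-D3(BJ)/def2-SVP in the gas phase came out 0.7 kcal/mol too low, which counts as a hit. On the bond being made, the blind forecast of 1.30 Å for C8-H2 at the transition state came out 0.01 Å too short, which counts as a hit. On the bond being given up, the forecast of 1.42 Å for C2-H2 came out 0.09 Å too long, which counts as a hit. On where the saddle point stands along the path, the blind forecast that the transition state would be late does not hold: this is a central transition state.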